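The fluoro member: `FC(F)(F)[C:1]1=[CH:4][C@@H:7](F)[O:3]1>>FC(F)(F)[C:1](/[CH:4]=[CH:7]/F)=[O:3]`. The 3-methoxyphenyl member: `COc1cccc([C@H:7]2[CH:4]=[C:1](C(F)(F)F)[O:3]2)c1>>COc1cccc(/[CH:7]=[CH:4]/[C:1](C(F)(F)F)=[O:3])c1`. The two reactions drawn here belong to one class: read from left to right, each is a four-electron ring opening of a 2H-oxete.

One group is changed between the two structures: C7 bears a fluorine atom in the fluoro member and a 3-methoxyphenyl ring in the 3-methoxyphenyl member. In that benzene ring the methoxy group stands meta to the point of attachment. The rest of the two reactants is drawn alike. Each reactant is a four-membered ring of one oxygen atom and three carbon atoms, with one carbon-carbon double bond inside the ring. The ring runs from O3 to C1, on to C4, on to C7 and back to O3. C1 is an alkene carbon bearing a trifluoromethyl group, C4 is an alkene carbon bearing one hydrogen, and C7 is a saturated stereocentre bearing one hydrogen and the changed group. The bond changes as drawn are the same in both members. O3-C7 breaks, and the ring opens. The drawing shows no bond forming between atoms not already joined. O3-C1 rises to a double bond, C1-C4 drops to a single bond, and C4-C7 rises to a double bond. The changed group stands directly on C7, an atom that loses its bond to O3. Each product is an open-chain trifluoromethyl ketone with C1 as its carbonyl carbon and O3 as its carbonyl oxygen. Its C4-C7 double bond is drawn with C1 and the changed group trans across it.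

The numbers compared are electronic energies in the gas phase; the geometries come from B3LYP-D3(BJ)/def2-SVP for both levels; which barrier is the lower is said only for gaps over 1.0 kcal/mol; the zero of both barriers is the reactant at its lowest located minimum. The fluoro member comes to a barrier of 17.7 kcal/mol at B3LYP-D3(BJ)/def2-SVP, the 3-methoxyphenyl member to one of 15.4 kcal/mol; the gap is 2.3 kcal/mol, and the lower barrier is the 3-methoxyphenyl member's. At ωB97M-V/def2-TZVP the barrier is 20.5 kcal/mol for the fluoro member and 19.6 kcal/mol for the 3-methoxyphenyl member; the gap, 0.9 kcal/mol, is too close to call. With the change of level the fluoro member's barrier moves by +2.8 kcal/mol and the 3-methoxyphenyl member's by +4.2 kcal/mol; the 3-methoxyphenyl member's barrier less the fluoro member's makes a gap of -2.3 kcal/mol before the change and of -0.9 kcal/mol after, a move of 1.4 kcal/mol. With 367 pairs of 263 reactions of this class counted, the sizes of the moves have these medians: 3.5 kcal/mol for a barrier, 0.3 kcal/mol for a gap; for eight of ten gaps the move is 1.5 kcal/mol or less; counted over the 295 pairs whose gap is called at B3LYP-D3(BJ)/def2-SVP: the same order at ωB97M-V/def2-TZVP in 278, the other order in none, too close to call in 17; the count takes in this pair too. Should a further pair of this class come up, the gap at ωB97M-V/def2-TZVP is estimated as the gap at B3LYP-D3(BJ)/def2-SVP, plus or minus 1.5 kcal/mol in eight cases of ten; against a gap's 0.3 kcal/mol, a barrier's own median move is 3.5 kcal/mol: twice as much or more; these numbers are on the change of level alone, not on how true either level is. For this pair the gap's move is 1.4 kcal/mol: within the 1.5 kcal/mol that covers eight cases of ten; the order of the two is called at B3LYP-D3(BJ)/def2-SVP and too close to call at ωB97M-V/def2-TZVP.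

How often such an estimate holds was counted on some computed cases of the class; for further cases it may hold less often.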